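What can be read off the drawing, with nothing computed yet? The two starting molecules are `C1CC1[N+:6](=[CH2:4])[O-:8]` and `C[C:1]#[C:3]c1ccccc1F`. In the nitrone, C4 is a bare methylene end, double-bonded to the positively charged N6, and O8 carries the negative charge. A cyclopropyl group sits on N6, the atom between those two ends. In the alkyne, C1 and C3 are joined by the triple bond. C1 bears a methyl group, and C3 bears a phenyl ring with fluorine on the ring carbon beside the point of attachment.

What has to be known about the fork? Two ends of the nitrone meet two alkyne carbons, and there are two ways of pairing them. Path 2 joins C4 to C3 and O8 to C1, giving `C[C:1]1=[C:3](c2ccccc2F)[CH2:4][N:6](C2CC2)[O:8]1`. Path 1 joins C4 to C1 and O8 to C3, giving `C[C:1]1=[C:3](c2ccccc2F)[O:8][N:6](C2CC2)[CH2:4]1`. Each product holds a ring of five atoms, and in each C4-N6 drops to a single bond and C1-C3 to a double bond. The drawing alone says nothing on which pairing comes at what price.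

Which pairing should one bet on from the structures alone? The forecaster reasoned that the aryl ring would polarize the triple bond and put the larger frontier coefficient on C1. It thought that C4 would carry the largest coefficient of the two nitrone ends. It reasoned that matching large with large would pair C4 with C1 and send O8 to C3. The forecaster argued that on path 2 the aryl group would have to approach C4 beside the cyclopropyl group, and that on path 1 it would meet the small oxygen end. The forecaster expected that path 1 would have the lower barrier, and it guessed a figure for the gap.

Here the level is ωB97M-V/def2-TZVP//B3LYP-D3(BJ)/def2-SVP in the gas phase, energies are told in electronic energy and a barrier is measured from the separated molecules, save where something else is named. Concerning the two barriers, the blind forecast that path 1 would have the lower barrier does not hold: the barrier in electronic energy above the separated molecules at ωB97M-V/def2-TZVP//B3LYP-D3(BJ)/def2-SVP in the gas phase on path 1, 15.1 kcal/mol, is higher than that on path 2, 12.8 kcal/mol. The blind forecast of 2.0 kcal/mol for the gap by which path 1 would lie below the other, both barriers taken in electronic energy above the separated molecules at ωB97M-V/def2-TZVP//B3LYP-D3(BJ)/def2-SVP in the gas phase, came out 4.3 kcal/mol too large.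

Path 2 is favoured over path 1, of the paths computed. Put as a margin, the barrier in electronic energy above the separated molecules at ωB97M-V/def2-TZVP//B3LYP-D3(BJ)/def2-SVP in the gas phase of path 1 lies 2.3 kcal/mol above that of path 2.

A margin alone describes no structure, so what do the two saddle points look like? In both, the reacting atoms form a ring of five atoms. On how far bonds have come and on where charge sits, bond orders are Wiberg bond orders in the IAO basis and charges are IAO charges, at B3LYP-D3(BJ)/def2-SVP. One saddle point shows 2.18 Å for C4-C3 and 2.08 Å for O8-C1 at the transition state of path 2, and C4-C3 and O8-C1 are about equally far along at the transition state of path 2. The other shows 2.07 Å for C4-C1 and 2.29 Å for O8-C3 at the transition state of path 1, and C4-C1 is further along than O8-C3 at the transition state of path 1.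

How far along the path do these structures stand? The transition state is early in both paths.

Do the nitrone ends tell the paths apart? The two paths are about the same in the charge on C4 and the charge on O8, all at the transition state. The alkyne carbons remain to be checked. Path 2 has C3 with a charge of -0.12 e at the transition state of path 2 and C1 with a charge of 0.04 e. Path 1 has C3 with a charge of -0.02 e at the transition state of path 1 and C1 with a charge of -0.05 e.

What about the far end of each path, the finished rings? The reaction energy in electronic energy between the separate, relaxed molecules of the two sides at ωB97M-V/def2-TZVP//B3LYP-D3(BJ)/def2-SVP in the gas phase on path 1, -48.6 kcal/mol, is higher than that on path 2, -51.8 kcal/mol.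

And how do the barriers look at the level of the geometries? The barrier in electronic energy above the separated molecules at B3LYP-D3(BJ)/def2-SVP in the gas phase on path 2, 8.3 kcal/mol, and that on path 1, 8.9 kcal/mol, are about the same.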